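In `COCc1cccc([C:6]#[N+:3][S-:4])c1.Cl[C:2]#[CH:1]>>COCc1cccc(-[c:6]2[n:3][s:4][cH:1][c:2]2Cl)c1`, the carbon end of the dipole, C6, carries an aryl ring, and that ring carries a methoxymethyl group in the meta position relative to C6. C6 is triply bonded to N3, which bears a formal positive charge. N3 is joined to S4, which bears a formal negative charge and has no other substituent. This molecule is an aryl nitrile sulfide, with the chain C6, N3, S4 as its reacting part. Its partner, chloroacetylene, is a terminal alkyne: C2 bears the chlorine atom, C1 bears the hydrogen atom, and a triple bond joins the two carbons. The two ends of the chain attach to the two alkyne carbons. C6-C2 forms between the carbon end of the dipole and the chlorine-bearing carbon, and S4-C1 forms between the sulfur end and the hydrogen-bearing carbon. Two bonds form and none breaks. The triple bonds C6-N3 and C2-C1 are each drawn as ring bonds in the product. The product contains one new five-membered ring, an isothiazole, built from the three atoms of the chain and the two alkyne carbons. In this ring, S4 now has N3 and C1 as its neighbours, and the formal charges on N3 and S4 are gone.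

37 reactions that we have computed ourselves make up a card (the numbers of one class's reactions, counted together) of this reaction's class: each is, as drawn, a 1,3-dipolar cycloaddition of a nitrile sulfide to an alkyne; all of them pair a nitrile sulfide with a terminal alkyne; of each the card counts the path that bonds the substituted carbon of the alkyne to the carbon end of the dipole. All energies here are electronic, at ωB97M-V/def2-TZVP//B3LYP-D3(BJ)/def2-SVP in the gas phase, and a barrier is measured from the separated molecules. 11.8 kcal/mol is the card's median barrier, and 10.7 kcal/mol to 12.5 kcal/mol holds eight of ten of its barriers. For a member left out, the estimate by the others' median lies 0.6 kcal/mol from its calculated barrier on the mean; it comes within two kcal/mol for 100% of the members. The other members' median gives this reaction 11.8 kcal/mol. 12.0 kcal/mol is the barrier from this reaction's own calculation. Held against the range that eight in ten of the card's barriers fill, this barrier lies inside it. The estimate stands 0.2 kcal/mol too low, which is smaller than the 0.6 kcal/mol that the card errs by on the mean. At the saddle point, C6-C2 measures 2.38 Å to 2.40 Å in eight of ten of the card's reactions, 2.38 Å by the card's estimate and 2.39 Å in the calculation; S4-C1 measures 2.66 Å to 2.68 Å in eight of ten of the card's reactions, 2.67 Å by the card's estimate and 2.66 Å in the calculation.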